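`CCCC(C)(C)[C:2]#[CH:9].C[S:7][OH:5]`

Two bonds have to be made, C2-H5 and C9-S7, and one has to be broken, O5-H5, in this reaction: `CCCC(C)(C)[C:2]#[CH:9].C[S:7][OH:5]>>CCCC(C)(C)/[CH:2]=[CH:9]/[S@:7](C)=[O:5]`. The step drawn here, read from left to right, is a syn addition of a sulfenic acid to an alkyne over five centres, giving the vinyl sulfoxide. The alkyne `[CH:9]#[C:2]C(C)(C)CCC` has its triple bond at the end of the chain: C9 carries one hydrogen, and C2 carries a carbon that bears two methyl groups and a propyl chain. The sulfenic acid `C[S:7][OH:5]` has a methyl group on S7, and S7 is joined to O5, which holds H5. H5 passes from O5 to C2, and S7 takes up C9 at the other end of the triple bond. In the product `CCCC(C)(C)/[CH:2]=[CH:9]/[S@:7](C)=[O:5]`, C2-C9 is drawn as a double bond, with the former H5 on C2 and S7 on C9 on the same side of it. S7 now bears the methyl group, C9 and O5, and the link from sulfur to oxygen is drawn double. One level throughout, B3LYP-D3(BJ)/def2-SVP, gas phase, geometries and harmonic frequencies included; in this class two molecules meet at the saddle point; each barrier is taken from the separated molecules. Zero-point energy is what a molecule's vibrations keep at absolute zero; a barrier takes in its change from starting point to saddle point. A barrier of 7.6 kcal/mol with zero-point energy stands beside this step's electronic barrier of 9.1 kcal/mol: the correction is -1.5 kcal/mol. -1.3 kcal/mol is the median correction over 338 of the class's steps, and -1.6 kcal/mol to -0.7 kcal/mol holds four in five of them; the step told here lies inside that range. A margin of 0.6 kcal/mol around the electronic barrier less 1.3 kcal/mol took in at least four in five of these steps: keep it for a further step. Checked on this step itself: 7.8 kcal/mol from the rule, 7.6 kcal/mol from the calculation, a distance of 0.2 kcal/mol, inside the margin.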